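Seen as structures alone, the step draws the eye to the silicon atom: `COC(OC)/[N:4]=[CH:8]/[CH:5]=[CH:2]\[O:6][SiH:9](C)C>>COC(OC)[N:4](/[CH:8]=[CH:5]\[CH:2]=[O:6])[SiH:9](C)C`. Si9 carries one hydrogen and two methyl groups, and on the left it is bonded to O6. N4 carries the dimethoxymethyl group, and the chain N4, C8, C5, C2, O6 links the two heteroatoms. The step drawn here, read from left to right, is a 1,5-shift of a silyl group from oxygen to nitrogen. The O6-Si9 bond breaks and the N4-Si9 bond forms. C8-C5 and C2-O6 each rise to a double bond, while N4-C8 and C5-C2 each drop to a single bond.

The forecaster pictured a cyclic transition state with silicon bound to both heteroatoms at once. It assumed a pentacoordinate silicon with the two heteroatoms roughly apical. The forecaster reasoned that the shift would be concerted and would involve no charge separation. It argued that the barrier should be set mainly by the cost of stretching the strong silicon-oxygen bond and partly forming the silicon-nitrogen bond. Hypervalent stabilization at silicon and conjugation along the chain should soften that cost. The forecaster reasoned that the dimethoxymethyl group would draw electron density from N4 and reduce its nucleophilicity toward silicon. The single hydrogen on silicon was thought to keep that atom accessible and to lower the barrier. The forecaster judged the silicon-oxygen bond to be the stronger of the two bonds to silicon, and it reasoned that this would push the transition state toward the product side. The new carbonyl and the conjugated enamine should keep it from being strongly late. The forecaster concluded that the barrier should be moderate. It expected the forming N4-Si9 distance to be a little longer than the breaking O6-Si9 distance, and it expected an essentially central transition state.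

For the numbers, the level is ωB97M-V/def2-TZVP//B3LYP-D3(BJ)/def2-SVP in the gas phase and the energies are given in electronic energy, unless something else is named; a barrier is counted from the reactant at its lowest located minimum. The overall balance of the step comes out as a reaction energy of 0.0 kcal/mol in electronic energy between the separate, relaxed molecules of the two sides at ωB97M-V/def2-TZVP//B3LYP-D3(BJ)/def2-SVP in the gas phase. The calculation gives a barrier in electronic energy above the reactant at its lowest located minimum at ωB97M-V/def2-TZVP//B3LYP-D3(BJ)/def2-SVP in the gas phase that comes to 5.2 kcal/mol. The blind forecast of 24.0 kcal/mol for the barrier in electronic energy above the reactant at its lowest located minimum at ωB97M-V/def2-TZVP//B3LYP-D3(BJ)/def2-SVP in the gas phase was 18.8 kcal/mol too high.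

The step crosses its saddle point along a mode with a single imaginary frequency of 109i cm-1. Of the stretching of the two forming and breaking bonds in the imaginary mode, N4-Si9 makes up 73%. The bond to oxygen starts from O6-Si9 measuring 1.72 Å at the reactant end of the path. At the saddle point stands O6-Si9 measuring 1.85 Å at the transition state. The forecast of 1.95 Å for O6-Si9 was 0.10 Å too long, which counts as a hit. The bond to nitrogen settles at N4-Si9 measuring 1.84 Å at the product end of the path. The optimised saddle point has N4-Si9 measuring 2.09 Å at the transition state. The forecast of 2.15 Å for N4-Si9 was 0.06 Å too long, which counts as a hit.

How far each bond has come is a question of bond orders, and by bond order is meant the Wiberg bond order in the IAO basis, by charge the IAO charge, at B3LYP-D3(BJ)/def2-SVP. The two bonds to silicon appear with N4-Si9 with a bond order of 0.45 at the transition state and O6-Si9 with a bond order of 0.51. Along the chain the computed structure has C8-C5 with a bond order of 1.28 and C2-O6 with a bond order of 1.33. The other two chain bonds come with N4-C8 with a bond order of 1.57 and C5-C2 with a bond order of 1.49. N4-Si9 has made 58% of its change in bond order. O6-Si9 has made 31% of its change in bond order. At the transition state, N4-Si9 is further along than O6-Si9. The two forming and breaking bonds have made 45% of their change in bond order on average at the transition state. The blind forecast that the transition state would be central holds: this is a central transition state.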